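Two carbon-carbon bonds have to be made in `F[C:8]([CH:3]=[CH2:7])=[CH2:4].CN(C)C(=O)[CH:2]=[CH2:5]>>CN(C)C(=O)[C@@H:2]1[CH2:4][C:8](F)=[CH:3][CH2:7][CH2:5]1`: C7-C5 forms and C4-C2 forms, and no bond breaks outright. As drawn, from left to right, this step is a Diels-Alder reaction.

The four-carbon partner, `[CH2:7]=[CH:3][C:8](=[CH2:4])F`, is the diene. Its chain runs C4, C8, C3, C7, with double bonds at C8-C4 and C7-C3 and a single bond at C3-C8. Both ends of the chain, C4 and C7, are methylene carbons. The inner carbon C8 carries the fluorine, and the inner carbon C3 carries one hydrogen. The other partner, `[CH2:5]=[CH:2]C(=O)N(C)C`, is the dimethylamide of acrylic acid. Its carbon-carbon double bond is C5-C2: C5 is a methylene end, and C2 bears one hydrogen and the carbonyl carbon of the dimethylamide group. The carbon-fluorine bond and the amide group stay as drawn on both sides of the arrow.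

Three double bonds are given up: C8-C4 drops to a single bond, C7-C3 drops to a single bond, and C5-C2 drops to a single bond. C3-C8 rises to a double bond. At the saddle point the reacting atoms C2, C4, C8, C3, C7 and C5 form a ring of six atoms, and the transition state is endo, with the amide carbonyl group s-cis to the C5-C2 double bond.

The product, `CN(C)C(=O)[C@H:2]1[CH2:5][CH2:7][CH:3]=[C:8](F)[CH2:4]1`, is a cyclohexene whose one ring double bond is C3-C8, with the fluorine on C8. C2, now a ring carbon with four single bonds, bears hydrogen and the amide group and is a stereocentre as drawn.

Electronic energies in the gas phase, barriers from the separated molecules; both levels on geometries from B3LYP-D3(BJ)/def2-SVP. 21.4 kcal/mol at B3LYP/def2-SVP, 10.9 kcal/mol at B3LYP-D3(BJ)/def2-SVP: this step's barrier moves by -10.5 kcal/mol between the two. Its class, 3,831 steps computed alike, has a median of -10.5 kcal/mol for that change, with eight of ten from -12.3 kcal/mol to -9.0 kcal/mol: this step lies inside that span. In eight of ten or more of these steps the class's median, added to the barrier at B3LYP/def2-SVP, gave the barrier at B3LYP-D3(BJ)/def2-SVP to within 1.8 kcal/mol: on a next step of the class computed alike allow for that much. For this step too the sum came within the allowance: 10.9 kcal/mol, 0.0 kcal/mol from its barrier at B3LYP-D3(BJ)/def2-SVP.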